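I start with what the forecaster could see. It had the drawn structures, the four bonds that change, and the question. It had no number from any calculation.

Let me read the same structures myself. The reactant is `C/C=C(O)\C(N)=N\C`, with labels `C/[N:8]=[C:4](N)/[C:6](O)=[CH:2]\C`. It holds a chain of four reacting atoms: N8, C4, C6, C2. N8 is doubly bonded to C4 and carries a methyl group. C4 carries an amino group. C6 carries a hydroxyl group and is doubly bonded to C2. C2 carries a methyl group and one hydrogen. The product is `C[C@@H:2]1[C:6](O)=[C:4](N)[N:8]1C`. The two ends of the chain are joined there, so a ring of four atoms has closed. C2-N8 forms. C4-N8 drops to a single bond. C6-C2 drops to a single bond. C4-C6 rises to a double bond. C2 becomes a stereocentre in the drawn product.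

Now the forecast. The forecaster reasoned that closing a four-membered ring from an open conjugated chain would give up delocalization. It expected the product to lie above the reactant. From this the forecaster concluded that the transition state should look like the product and come late. The forecaster thought that the amino and hydroxyl groups would do nothing to ease the joining of the two ends. It reasoned that these groups would stabilize the open chain, so the barrier should be pushed up somewhat. The forecaster assumed that a closure with no charge separation to help it would be costly, and it guessed its barrier on that footing. For the new bond the forecaster pictured ends that would already be pyramidalizing. It expected a separation somewhat shorter than in an all-carbon closure, since it thought nitrogen the smaller atom.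

I commit to that as the expectation and move to the calculation. The geometry comes before the energy. The calculation finds a saddle point whose reacting atoms form a ring of four, with a single imaginary frequency of 515i cm-1. As for the course of the path, the path runs in one stage. At that saddle point the calculation gives C2-N8 at 2.05 Å at the transition state. Beyond it stands C2-N8 at 1.52 Å at the product end of the path.

How far have the bonds changed? One convention is needed here: by bond order is meant the Wiberg bond order in the IAO basis, by charge the IAO charge, at B3LYP-D3(BJ)/def2-SVP. The calculation gives a C2-N8 bond order of 0.54 at the transition state and a C6-C2 bond order of 1.23. The other two ring bonds show a C4-C6 bond order of 1.40 and a C4-N8 bond order of 1.28. For the new bond, C2-N8 has made 56% of its change in bond order.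

What of the charges on the two ends? The calculation gives C2 with a charge of -0.15 e at the reactant end of the path and N8 with a charge of -0.35 e. At the saddle point it gives C2 with a charge of 0.00 e at the transition state and N8 with a charge of -0.31 e.

Now the energies, and I fix the convention once: what follows is electronic energy at ωB97M-V/def2-TZVP on geometries from B3LYP-D3(BJ)/def2-SVP in the gas phase wherever nothing else is named, with each barrier counted from the minimum at the reactant end of the path. How high is the climb? The calculation gives a 53.9 kcal/mol barrier in electronic energy above the minimum at the reactant end of the path at ωB97M-V/def2-TZVP//B3LYP-D3(BJ)/def2-SVP in the gas phase. Do the other functionals say something else? By the calculation, on this one geometry the barrier in electronic energy above the minimum at the reactant end of the path in the gas phase comes to 53.1 kcal/mol at B3LYP-D3(BJ)/def2-SVP, 55.5 kcal/mol at M06-2X/def2-TZVP and 53.9 kcal/mol at ωB97M-V/def2-TZVP. For the ring against the open chain the calculation gives a reaction energy of 25.4 kcal/mol in electronic energy between the minima at the two ends of the path at ωB97M-V/def2-TZVP//B3LYP-D3(BJ)/def2-SVP in the gas phase.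

I go through the guesses one at a time. On the length of the new bond: the blind forecast of 2.05 Å for C2-N8 at the transition state came out exactly right, which counts as a hit. On where the saddle point lies along the path: the blind forecast that the transition state would be late does not hold: the transition state is central. On the height of the climb: the blind forecast of 42.0 kcal/mol for the barrier in electronic energy above the minimum at the reactant end of the path at ωB97M-V/def2-TZVP//B3LYP-D3(BJ)/def2-SVP in the gas phase came out 11.9 kcal/mol too low.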